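On seeing the structures, the forecaster thought of a hydrogen handed round a closed loop of atoms. The reactant is `C=C(C)C1NC1(N)CN`, with labels `C[C:3](=[CH2:9])[CH:4]1N[C:8]1(N)[CH2:2]N`. H2 sits on C2, C2 is bonded to C8 of the three-membered ring, C8 is bonded to C4, C4 carries C3, and C3 bears the methylene end C9. The product is `C[C:3]([CH3:9])=[CH:4]N/[C:8](N)=[CH:2]\N`. To get there, C9-H2 forms, C2-H2 breaks and C8-C4 breaks.

The forecaster reasoned that H2 could pass from C2 to C9 while the ring bond opens, all in one motion. It reasoned that opening a three-membered ring should ease the climb. The forecaster argued that the amino groups on C8 and C2 would support the new double bond between these carbons, and that the ring nitrogen would do the same for the double bond at C3 and C4. The forecaster assumed that the reaction would release a good deal of energy. From this the forecaster concluded that the barrier should be an easy one for a hydrogen shift of this kind. It expected the hydrogen to lie roughly midway, with the bond to C2 somewhat the shorter of the two, and guessed a central transition state.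

What has to be known first is where the hydrogen stands at the saddle point, where the reacting atoms make a ring of six. On the receiving side the optimised structure has a C9-H2 distance of 1.49 Å at the transition state. The forecast of 1.45 Å for C9-H2 came out 0.04 Å too short, which counts as a hit. How far has H2 left its old carbon? From a C2-H2 distance of 1.11 Å at the reactant end of the path, the bond reaches a C2-H2 distance of 1.46 Å at the transition state. On this length, the forecast of 1.35 Å for C2-H2 came out 0.11 Å too short, which counts as a hit.

And the ring bond? The path begins with a C8-C4 distance of 1.50 Å at the reactant end of the path and arrives at a C8-C4 distance of 2.05 Å at the transition state.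

Lengths alone do not tell how much bonding remains, and a measure is needed: the charges are IAO charges and the bond orders are of Wiberg's kind, in the IAO basis, at B3LYP-D3(BJ)/def2-SVP. By that measure, C9-H2 stands at 47% of its change in bond order at the transition state, and C2-H2 stands at 51% of its change in bond order. For the ring bond, C8-C4 stands at 72% of its change in bond order. Over the set, the three forming and breaking bonds have made 57% of their change in bond order on average. Where does that put the saddle point on the path? The blind forecast that the transition state would be central holds: the saddle point is central.

What remains is the height of the climb, and a convention comes with it: the level is ωB97M-V/def2-TZVP//B3LYP-D3(BJ)/def2-SVP in the gas phase and the energies are given in electronic energy, unless something else is named; a barrier is counted from the minimum at the reactant end of the path. How does the value depend on the functional? With the saddle point and the minima on both sides kept as optimised at B3LYP-D3(BJ)/def2-SVP, the barrier in electronic energy above the minimum at the reactant end of the path in the gas phase comes to 48.6 kcal/mol at B3LYP-D3(BJ)/def2-SVP, 57.8 kcal/mol at M06-2X/def2-TZVP and 58.2 kcal/mol at ωB97M-V/def2-TZVP. As to the height, the blind forecast of 24.0 kcal/mol for the barrier in electronic energy above the minimum at the reactant end of the path at ωB97M-V/def2-TZVP//B3LYP-D3(BJ)/def2-SVP in the gas phase came out 34.2 kcal/mol too low.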